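`C[Si](C)(C)C/[C:6](=[N:4]\C)[N:3]=[N+:5]=[N-:9]>>C[Si](C)(C)C[c:6]1[n:4](C)[n:9][n:5][n:3]1`

`C/[N:4]=[C:6](\c1cccc([N+](=O)[O-])c1)[N:3]=[N+:5]=[N-:9]>>C[n:4]1[c:6](-c2cccc([N+](=O)[O-])c2)[n:3][n:5][n:9]1`

Taken from left to right as drawn, the one reaction is an azide-tetrazole ring closure and so is the other.

The (trimethylsilyl)methyl member and the 3-nitrophenyl member share the same reacting atoms. On the left-hand side of each, C6 is doubly bonded to N4, which carries a methyl group, and singly bonded to N3, the end of the azide chain N3, N5, N9. N5 bears a formal positive charge and N9 a formal negative charge. The right-hand side of each reaction is a tetrazole, a five-membered ring of four nitrogen atoms and one carbon atom. Its ring runs from C6 through N4, N9, N5 and N3 back to C6, and the two formal charges of the azide chain are gone. The new bond is N4-N9, which closes the ring. In a drawing of the ring with localised bonds, N4-C6 and N3-N5 drop to single bonds and C6-N3 gains double-bond character. No bond between two labelled atoms is lost. The one group that is changed is the group on C6, an atom whose bonds change, and it is attached there on both sides. In the (trimethylsilyl)methyl member, a methylene carbon is bonded to C6 and carries the silicon atom, two bonds from C6. In the 3-nitrophenyl member, a benzene ring is bonded to C6 through one of its carbon atoms, and the nitro group occupies the meta position of that ring.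

Either member's reaction energy is a difference between the reactant and the product, each at its lowest located minimum: right-hand side less left-hand side; the reaction energies compared are electronic ones, from the single level B3LYP-D3(BJ)/def2-SVP; the four numbers rest on the structures optimised in the gas phase; a difference of 1.0 kcal/mol or less is too close to call; above that, the lower reaction energy is the more negative or less positive one.

The (trimethylsilyl)methyl member's reaction energy in the gas phase amounts to -16.6 kcal/mol, the 3-nitrophenyl member's to -18.1 kcal/mol: a difference of 1.5 kcal/mol, and the 3-nitrophenyl member lies lower.

In a conductor-like polarizable continuum model of toluene the reaction energy of the (trimethylsilyl)methyl member is -20.2 kcal/mol and that of the 3-nitrophenyl member -21.0 kcal/mol: a difference of 0.8 kcal/mol, too close to call.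

Subtracting the (trimethylsilyl)methyl member's reaction energy from the 3-nitrophenyl member's gives the energy of a formal exchange: the 3-nitrophenyl member's reaction forwards, the (trimethylsilyl)methyl member's backwards.

On going from the gas phase to the conductor-like model of toluene the reaction energy of the (trimethylsilyl)methyl member shifts by -3.6 kcal/mol, the one of the 3-nitrophenyl member by -2.9 kcal/mol; with its sign, the difference is -1.5 kcal/mol before and -0.8 kcal/mol after the change, 0.7 kcal/mol apart.

The count for this class covers 217 pairs built from 176 reactions: 0.2 kcal/mol is the median size of a difference's change, 3.1 kcal/mol that of a reaction energy's shift; in eight pairs out of ten the change is 0.4 kcal/mol or less; a lower member can be named in the gas phase in 57 pairs: in the conductor-like model of toluene the same member is lower in 47, the other in none, and the call is too close in 10; that count includes this pair.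

For one more pair from the class, take the difference as it stands in the gas phase and use that value in the conductor-like model of toluene: eight pairs out of ten stay within 0.4 kcal/mol; the ranking is kept in 47 of 57 ranked pairs; for a single reaction energy the median shift is 3.1 kcal/mol, two times the difference's 0.2 kcal/mol or more; the 0.4 kcal/mol reflects how the differences scatter, not how accurate the continuum model is.

This pair: a change of 0.7 kcal/mol in the difference, outside the 0.4 kcal/mol that covers eight pairs in ten; and a ranking is possible in the gas phase (the 3-nitrophenyl member lower) but not in the conductor-like model of toluene.

How often such an estimate holds was counted on some computed cases of the class; for further cases it may hold less often.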